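In the reaction as drawn, `c1ccc([N-:6][N+:4]#[CH:8])cc1.Clc1cccc([C:3]#[N:2])c1>>Clc1cccc(-[c:3]2[n:6](-c3ccccc3)[n:4][cH:8][n:2]2)c1`, N6 carries a phenyl ring and the formal negative charge. Its neighbour N4 carries the formal positive charge and sits between N6 and C8, and C8 holds one hydrogen and a triple bond to N4. In the second molecule, C3 is the carbon of the cyano group, triple-bonded to N2, and it stands on a benzene ring. That ring also carries a chlorine atom, meta to the cyano group.

As drawn, from left to right, this step is a 1,3-dipolar cycloaddition of a nitrile imine to a cyano group.

N6, N4 and C8 make a chain of three atoms, with N6 and C8 as its ends. N2 is the terminal atom of the cyano group. Two bonds form: C8-N2 and N6-C3. They join the ends of the chain to the two atoms of the cyano group. On the right of the drawing stands a five-membered ring of three nitrogen atoms and two carbon atoms, and that side carries no formal charges. In this ring, N4 lies between N6 and C8, and N2 lies between C8 and C3. The phenyl ring stays on N6, the chlorinated ring stays on C3, and the hydrogen stays on C8. The two triple bonds of the left side, C8-N4 and N2-C3, are ring bonds on the right.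

To follow the path, two definitions come in. What follows is electronic energy at B3LYP-D3(BJ)/def2-SVP in the gas phase, with each barrier counted from the complex of the two partners, wherever nothing else is named. By bond order is meant the Wiberg bond order in the IAO basis, by charge the IAO charge.

Where does the transition state lie? The transition state comes at 25% of the stretch of the path in which the bonds change. Look at C8 and N2, then at N6 and C3: at 25% of the stretch of the path in which the bonds change, the electronic energy at B3LYP-D3(BJ)/def2-SVP in the gas phase is 14.0 kcal/mol above the complex of the two partners, with C8-N2 at 2.06 Å (bond order 0.32), N6-C3 at 2.41 Å (0.16). The computed climb to the transition state comes out as a barrier of 14.0 kcal/mol above the complex of the two partners, in electronic energy at B3LYP-D3(BJ)/def2-SVP in the gas phase. Beside it stands a barrier of 16.3 kcal/mol above the complex of the two partners, in electronic energy at ωB97M-V/def2-TZVP//B3LYP-D3(BJ)/def2-SVP in the gas phase.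

How far have the two forming bonds come at the transition state? The two forming bonds have made 19% of their change in bond order at the transition state, on average: by that measure (under 40% early, over 60% late) it is early; where it lies on the way, in per cent of the stretch, is another measure.

Do C8-N2 and N6-C3 change together, or one after the other? Along the path C8-N2 changes before N6-C3. Each has its own mark: C8-N2 has made half of its change by 43% of the stretch of the path in which the bonds change, and N6-C3 has made half of its change by 67% of that stretch. The path has a single stage.

The next place to look is N6 and C3, with C8 and N2 beside them: at 76% of the stretch of the path in which the bonds change, the electronic energy at B3LYP-D3(BJ)/def2-SVP in the gas phase is 27.6 kcal/mol below the complex of the two partners, with C8-N2 at 1.40 Å (bond order 1.15), N6-C3 at 1.81 Å (0.79). From the point at 76% of that stretch the energy has 41.2 kcal/mol yet to fall to the minimum at the product end of the path. The calculation gives a reaction energy of -68.8 kcal/mol between the minima at the two ends of the path, in electronic energy at B3LYP-D3(BJ)/def2-SVP in the gas phase.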